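The ethoxycarbonyl member: `CCOC(=O)[C:7]1=[C:9](C)[N:1](C)[C:8](=[O:6])[C:10]1=[O:4]>>CCOC(=O)[C:7](/[C:9](C)=[N:1]/C)=[C:10]=[O:4].[C-:8]#[O+:6]`

The bromo member: `C[C:9]1=[C:7](Br)[C:10](=O)[C:8](=[O:6])[N:1]1C>>C/[C:9]([C:7](Br)=[C:10]=O)=[N:1]\C.[C-:8]#[O+:6]`

The pair shown is made of two reactions of a single class: each time, from left to right as drawn, a loss of carbon monoxide from a pyrrole-2,3-dione to an imidoylketene.

The one change between the two drawings is the group on C7: an ethoxycarbonyl group in the ethoxycarbonyl member, a bromine atom in the bromo member. On the left-hand side of each reaction stands a single molecule, a five-membered ring of one nitrogen and four carbons, with two carbonyl groups side by side in it. On the right-hand side stand two molecules: an open chain and carbon monoxide. In both members the bond changes are these. N1-C8 breaks and C8-C10 breaks, and the ring is gone. C8 and O6 make up the carbon monoxide, where C8-O6 rises to a triple bond. N1-C9 rises to a double bond, which gives the chain its imine unit. C10-C7 rises to a double bond, so C7, C10 and O4 form the ketene unit. C7-C9 drops to a single bond. The changed group sits on C7 on both sides, directly on an atom whose bonds change. C9 and C10 are the neighbours of C7, and C10 is one end of the broken C8-C10. N1 and C8 stand two bonds off from C7, N1 through C9 and C8 through C10.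

The structures of reactants and products were optimised once, at B3LYP-D3(BJ)/def2-SVP, and both levels use them; reaction energies are ranked with their signs, the more negative being the lower, and not ranked at 1.0 kcal/mol or less apart; neither the kind of energy nor the medium changes: each number is an electronic reaction energy in the gas phase; for both members the reaction energy is taken between the separate, relaxed molecules of the two sides, right-hand side less left-hand side.

Taken at M06-2X/def2-TZVP, the reaction energy is 31.3 kcal/mol in the ethoxycarbonyl member's case and 36.9 kcal/mol in the bromo member's: a difference of 5.6 kcal/mol, and the ethoxycarbonyl member lies lower.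

At ωB97M-V/def2-TZVP the reaction energy of the ethoxycarbonyl member is 31.4 kcal/mol and that of the bromo member 36.7 kcal/mol, so that the ethoxycarbonyl member lies 5.3 kcal/mol lower.

The difference, the bromo member's reaction energy less the ethoxycarbonyl member's, is what a formal exchange would cost or give: the bromo member's reaction forwards together with the ethoxycarbonyl member's backwards.

Between M06-2X/def2-TZVP and ωB97M-V/def2-TZVP the shifts in reaction energy are +0.1 kcal/mol for the ethoxycarbonyl member, -0.2 kcal/mol for the bromo member; the difference was +5.6 kcal/mol and becomes +5.3 kcal/mol: a change of 0.3 kcal/mol.

From 158 reactions of this class 252 pairs were formed and counted: the median sizes are 0.3 kcal/mol for the shift of a reaction energy and 0.3 kcal/mol for the change of a difference; in eight pairs out of ten the change stays at 0.6 kcal/mol or less; of 190 pairs with a lower member at M06-2X/def2-TZVP, that member is still the lower at ωB97M-V/def2-TZVP in 181, the other one in none, and the call is too close in 9; this pair is one of the pairs counted for the class.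

If a pair is a new one of this class, the difference at M06-2X/def2-TZVP serves as the estimate at ωB97M-V/def2-TZVP, to within 0.6 kcal/mol eight times out of ten; the ranking is kept in 181 of 190 ranked pairs; single reaction energies are shifted no more than differences in this class: 0.3 kcal/mol against 0.3 kcal/mol in the median; agreement between the two settings is counted; the accuracy of either level is a separate matter.

For this pair the rule is off by 0.3 kcal/mol, a miss within the 0.6 kcal/mol that covers eight pairs in ten; the ranking is the same both times: the ethoxycarbonyl member lies lower at M06-2X/def2-TZVP and at ωB97M-V/def2-TZVP.

How often such an estimate holds was counted on some computed cases of the class; for further cases it may hold less often.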